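`CCC(=O)[N-:5][N+:6](C)=[CH2:2].C[C:7]#[C:1]C(F)(F)F>>CCC(=O)[N:5]1[N:6](C)[CH2:2][C:7](C)=[C:1]1C(F)(F)F`

`CCC(=O)[N-:5][N+:6](C)=[CH2:2].CS[C:1]#[C:7]C>>CCC(=O)[N:5]1[N:6](C)[CH2:2][C:7](C)=[C:1]1SC`

One class holds both reactions shown: taken from left to right as drawn, either one is a 1,3-dipolar cycloaddition of an azomethine imine to an alkyne.

The left-hand side holds the same molecule in both reactions, `CCC(=O)[N-:5][N+:6](C)=[CH2:2]`. It has a propanoyl group on N5, which carries the negative charge; N6 carries the positive charge and a methyl group, and a double bond joins it to the methylene carbon C2. The other molecule on the left is an alkyne: `C[C:7]#[C:1]C(F)(F)F` in the trifluoromethyl member and `CS[C:1]#[C:7]C` in the methylthio member. Its triple bond joins C7, which bears a methyl group, to C1.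

The right-hand side of each reaction is one molecule with a five-membered ring: `CCC(=O)[N:5]1[N:6](C)[CH2:2][C:7](C)=[C:1]1C(F)(F)F` for the trifluoromethyl member and `CCC(=O)[N:5]1[N:6](C)[CH2:2][C:7](C)=[C:1]1SC` for the methylthio member. The ring atoms, in order, are N5, N6, C2, C7 and C1. Two bonds form, C2-C7 and N5-C1. C2-N6 drops to a single bond, and C7-C1, triple on the left, is a double bond on the right. The formal charges on N5 and N6 are gone.

The one group that changes stands on C1, an atom whose bonds change, on both sides of each reaction. In the trifluoromethyl member it is a trifluoromethyl group, bound through its carbon; in the methylthio member it is a methylthio group, bound through its sulfur. In the ring, C1 is bonded to N5 and C7.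

A reaction energy is, for both members, the difference between the separate, relaxed molecules of the two sides, left-hand side subtracted from right-hand side; a difference of 1.0 kcal/mol or less is too close to call; above that, the lower reaction energy is the more negative or less positive one; the four reaction energies are electronic energies, computed at B3LYP-D3(BJ)/def2-SVP; reactants and products keep their gas-phase structures, and the solvent model is applied to these in a single-point calculation.

In the gas phase the trifluoromethyl member shows a reaction energy of -62.3 kcal/mol, the methylthio member one of -62.3 kcal/mol, one and the same value to the tenth: no lower member is named.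

In a conductor-like polarizable continuum model of acetonitrile the reaction energy of the trifluoromethyl member is -59.4 kcal/mol and that of the methylthio member -57.6 kcal/mol, so that the trifluoromethyl member lies 1.8 kcal/mol lower.

Subtracting the trifluoromethyl member's reaction energy from the methylthio member's gives the energy of a formal exchange: the methylthio member's reaction forwards, the trifluoromethyl member's backwards.

As the medium changes, the trifluoromethyl member's reaction energy shifts by +2.9 kcal/mol, the methylthio member's by +4.7 kcal/mol: the difference goes from 0.0 kcal/mol to +1.8 kcal/mol, a change of 1.8 kcal/mol.

Within the class (79 counted pairs from 92 reactions), one reaction energy shifts by 5.1 kcal/mol and a pair's difference by 0.7 kcal/mol (median sizes); in eight pairs out of ten the difference changes by 1.6 kcal/mol at most; ranking is possible in the gas phase for 55 pairs: in the conductor-like model of acetonitrile the ranking comes out the same in 52, opposite in none, too close to call in 3; this pair was itself counted.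

If the pair is a new one of this class, the difference in the gas phase serves as the estimate in the conductor-like model of acetonitrile, to within 1.6 kcal/mol eight times out of ten; the lower member stays the lower in 52 of 55 pairs that can be ranked; single reaction energies are shifted at least twice as much, 5.1 kcal/mol against 0.7 kcal/mol in the median; what is measured is the change of medium, not the error of the continuum model.

For this pair the rule is off by 1.8 kcal/mol, a miss outside the 1.6 kcal/mol that covers eight pairs in ten; and a ranking is possible in the conductor-like model of acetonitrile (the trifluoromethyl member lower) but not in the gas phase.

How often such an estimate holds was counted on some computed cases of the class; for further cases it may hold less often.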